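Let us put the reaction on the board, with labels on the reacting atoms: `C/[CH:5]=[N+:9](/C)[O-:7].CC(=O)OCC[C:4]#[CH:8]>>CC(=O)OCC[C:4]1=[CH:8][C@H:5](C)[N:9](C)[O:7]1`. The nitrone `C/[CH:5]=[N+:9](/C)[O-:7]` carries a methyl group and a hydrogen on C5, a methyl group on N9, and the oxygen O7 with its formal negative charge. The alkyne `CC(=O)OCC[C:4]#[CH:8]` has a bare hydrogen on C8, and C4 carries a methylene. Hanging from that methylene we find the acetoxymethyl group. For the second reaction we keep the nitrone and the methylene, and we swap that group for a 1,3-dioxolan-2-yl ring, as in `C1COC(C[C:4]#[CH:8])O1`. The atom next to C4 stays a methylene, and the change begins one atom beyond it.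

Two bonds must form, C5-C8 and O7-C4, and they close a five-membered ring. C5-N9 drops to a single bond, and the triple bond C8-C4 ends as a double bond inside that ring.

What should a change at that distance do to the barrier? The forecaster reasoned that the saturated spacer would keep either group from conjugating with the triple bond. It expected only a weak inductive pull on C4, along with small contacts at the transition state. The forecaster thought the pull would be slightly stronger from the two ring oxygens than from the ester oxygen. It reasoned that a slightly more electron-poor alkyne should help the nitrone dipole. It argued that these small effects would partly cancel. It expected the two barriers to be about the same, with a slight edge for the 1,3-dioxolan-2-yl member.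

The setting, unless another is named: electronic energy, ωB97M-V/def2-TZVP//B3LYP-D3(BJ)/def2-SVP, the gas phase, with a barrier measured from the separated molecules. On the two barriers, the blind forecast that the two barriers would come out about the same does not hold: the barrier in electronic energy above the separated molecules at ωB97M-V/def2-TZVP//B3LYP-D3(BJ)/def2-SVP in the gas phase for the 1,3-dioxolan-2-yl member, 13.6 kcal/mol, is higher than that for the acetoxymethyl member, 12.3 kcal/mol. The size of the gap is next: the blind forecast of 0.4 kcal/mol for the gap between the two barriers in electronic energy above the separated molecules at ωB97M-V/def2-TZVP//B3LYP-D3(BJ)/def2-SVP in the gas phase came out 0.9 kcal/mol too small. In the calculation, the barrier in electronic energy above the separated molecules at ωB97M-V/def2-TZVP//B3LYP-D3(BJ)/def2-SVP in the gas phase of the 1,3-dioxolan-2-yl member lies 1.3 kcal/mol above that of the acetoxymethyl member.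

Now we look at the two transition states. Bond orders are Wiberg bond orders in the IAO basis and charges are IAO charges, at B3LYP-D3(BJ)/def2-SVP. The chain stands on C4, and the bond to ask about next is O7-C4. Then comes C5-C8, at the terminal carbon of the alkyne. We want to see how far each of these bonds has come, and what charge sits on the four atoms that gain a bond. The two members are about the same in the share of its change in bond order that C5-C8 has made, the share of its change in bond order that O7-C4 has made, the charge on C5, the charge on O7, the charge on C8 and the charge on C4, all at the transition state. Along the path, the transition state is early in both members.

Where does the step end? We draw the two products, `CC(=O)OCCC1=C[C@H](C)N(C)O1` and `C[C@H]1C=C(CC2OCCO2)ON1C`, each with the new ring in place. The reaction energy in electronic energy between the separate, relaxed molecules of the two sides at ωB97M-V/def2-TZVP//B3LYP-D3(BJ)/def2-SVP in the gas phase for the acetoxymethyl member, -50.7 kcal/mol, and that for the 1,3-dioxolan-2-yl member, -50.1 kcal/mol, are about the same. Last of all we put the two barriers up once more: the barrier in electronic energy above the separated molecules at B3LYP-D3(BJ)/def2-SVP in the gas phase for the acetoxymethyl member, 5.6 kcal/mol, is lower than that for the 1,3-dioxolan-2-yl member, 7.1 kcal/mol.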